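What the forecaster could see: the structures, the bonds that change, the level, the medium and what was asked. What it could not see: any number of the calculation. The first part of these notes is therefore reasoning from the drawing alone, and I want to keep it apart from what comes after.

The drawing is this: `[CH:6]#[N+:8][S-:5].COC(=O)[C:1]#[C:4]C(F)(F)F>>COC(=O)[c:1]1[cH:6][n:8][s:5][c:4]1C(F)(F)F`. As drawn, from left to right, this step is a 1,3-dipolar cycloaddition of a nitrile sulfide to an alkyne. Partner A is `[CH:6]#[N+:8][S-:5]`, which bears S5, C6 and N8, and partner B is `COC(=O)[C:1]#[C:4]C(F)(F)F`, which bears C1 and C4.

Reading the drawing before anything else. Partner A is a chain of three heavy atoms, C6, N8 and S5, with one hydrogen on C6, a triple bond from C6 to N8, a formal plus on N8 and a formal minus on S5. Its two ends are C6 and S5. Partner B has a triple bond between C1 and C4, with the ester group on C1 and the trifluoromethyl group on C4. C6-C1 forms and S5-C4 forms, so the two ends of the chain get tied to the two alkyne carbons. The product has a five-membered ring. In that ring, C1 still holds the ester group, C4 still holds the trifluoromethyl group, and S5 sits between C4 and N8.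

Now the forecast. The forecaster judged nitrile sulfides to be short-lived, high-energy dipoles. It reasoned that the ester group and the trifluoromethyl group would make the alkyne a good partner for such a dipole. The forecaster concluded that the barrier above the complex of the two partners should be low. The forecaster reasoned that a strongly exothermic step with a reactive dipole should have an early transition state. Both forming bonds would still be long at that point. The forecaster argued that sulfur would form intrinsically longer bonds and would begin to interact at a greater distance. It expected S5-C4 to be the longer of the two distances at the transition state, with C6-C1 the shorter.

Now the calculation, starting with the height of the climb. What follows is electronic energy at ωB97M-V/def2-TZVP on geometries from B3LYP-D3(BJ)/def2-SVP in the gas phase wherever nothing else is named, with each barrier counted from the complex of the two partners. Keeping the structures of the saddle point and of the minima on both sides as B3LYP-D3(BJ)/def2-SVP gave them, the barrier in electronic energy above the complex of the two partners in the gas phase is 8.5 kcal/mol at B3LYP-D3(BJ)/def2-SVP, 8.7 kcal/mol at M06-2X/6-311+G(d,p), 11.0 kcal/mol at ωB97X-D/def2-SVP, 11.9 kcal/mol at ωB97X-D/def2-TZVP and 9.4 kcal/mol at ωB97M-V/def2-TZVP. The blind forecast of 9.0 kcal/mol for the barrier in electronic energy above the complex of the two partners at ωB97M-V/def2-TZVP//B3LYP-D3(BJ)/def2-SVP in the gas phase was 0.4 kcal/mol too low, which counts as a hit.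

How is the cost of reaching the saddle point shared between the partners? The electronic distortion energy of partner B at B3LYP-D3(BJ)/def2-SVP in the gas phase, 9.3 kcal/mol, is larger than that of partner A, 8.2 kcal/mol. Set against these two stands an electronic interaction energy of -17.2 kcal/mol between the two distorted partners at the transition state at B3LYP-D3(BJ)/def2-SVP in the gas phase.

Next the saddle point itself, the structure that all of this is counted to. The optimised structure has a single imaginary frequency of 293i cm-1. C6-C1 makes up 86% of the stretching of the two forming bonds in the imaginary mode, and S5-C4 makes up 14% of the stretching of the two forming bonds in the imaginary mode.

Then the two contacts, one at a time. The carbon-carbon contact shows a C6-C1 distance of 2.36 Å at the transition state. The forecast of 2.30 Å for C6-C1 was 0.06 Å too short, which counts as a hit. The sulfur side shows an S5-C4 distance of 2.77 Å. The forecast of 2.42 Å for S5-C4 was 0.35 Å too short. For scale, next to these stand a C6-C1 distance of 1.43 Å at the product end of the path and an S5-C4 distance of 1.73 Å.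

Distances tell where the atoms are, and bond orders tell how much bonding is there. By bond order is meant the Wiberg bond order in the IAO basis, by charge the IAO charge, at B3LYP-D3(BJ)/def2-SVP. The new bonds have a C6-C1 bond order of 0.18 at the transition state and an S5-C4 bond order of 0.20. The multiple bonds of the two partners show a C6-N8 bond order of 2.32 and a C1-C4 bond order of 2.54.

Charge moves between the partners as well: partner A has given up 0.14 e of charge at the transition state, and partner B has taken up 0.14 e of charge at the transition state. On the orbital side, the gap from the HOMO of partner A to the LUMO of partner B at B3LYP-D3(BJ)/def2-SVP, 4.2 eV, is smaller than the gap from the HOMO of partner B to the LUMO of partner A at B3LYP-D3(BJ)/def2-SVP, 7.7 eV. Atom by atom, the sulfur end of the path starts with -0.10 e on S5 at the reactant end of the path and reaches 0.05 e on S5 at the transition state. The carbon end of partner A starts with -0.08 e on C6 at the reactant end of the path and reaches -0.02 e on C6 at the transition state.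

How far have the forming bonds come? C6-C1 has covered 15% of the way to its product bond order, and S5-C4 has covered 16% of the way to its product bond order. The two forming bonds have made 15% of their change in bond order on average. At the transition state, S5-C4 and C6-C1 are about equally far along, with a synchronicity of 0.95 at the transition state. Along the path the bonds change in one stage. As to where the saddle point lies between the two ends, the blind forecast that the transition state would be early holds: the saddle point is early.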